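Which bonds change in `CC(=O)c1ccc([C:9](=[O:2])[CH:1]=[C:8]=[O:7])cc1.C[CH:4]=[O:10]>>CC(=O)c1ccc([C:9]2=[CH:1][C:8](=[O:7])[O:10][C@@H:4](C)[O:2]2)cc1`, and how high is the barrier of this step?

Two bonds form, O2-C4 and C8-O10, and O2-C9, C1-C8 and C4-O10 each drop to a single bond, and C9-C1 rises to a double bond. As drawn, from left to right, this step is a [4+2] cycloaddition of an alpha-oxoketene with a carbonyl compound to a 1,3-dioxin-4-one.

Now take the two molecules in turn. The alpha-oxoketene is built on a benzene ring with two groups para to each other. One is an acetyl group, which takes no part in the bond changes as drawn. The other is the reacting chain: C9 is bonded to the benzene ring, carries O2 as a ketone oxygen and is joined to C1. C1 bears one hydrogen and a double bond to C8, and C8 carries O7 by a double bond, so C1, C8 and O7 make up the ketene end of the molecule. Read along the chain, O2, C9, C1 and C8 are the four atoms that this molecule brings to the new ring. The second molecule, `C[CH:4]=[O:10]`, is acetaldehyde: C4 bears a methyl group and a hydrogen and is double-bonded to O10, and C4 and O10 are the two atoms it brings.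

The two ends of the four-atom stretch are the ones that find a partner: O2 bonds to the aldehyde carbon C4, and the ketene carbon C8 bonds to the aldehyde oxygen O10. The product holds a new six-membered ring of O2, C9, C1, C8, O10 and C4. C4 now bears two ring oxygens, its methyl group and its hydrogen, and is a stereocentre, drawn as one configuration. C8 bears O7 as a carbonyl oxygen beside the ring oxygen O10.

On geometries from B3LYP-D3(BJ)/def2-SVP throughout: electronic energies in the gas phase, with barriers from the complex of the two partners. The two molecules first bind to a complex that lies 3.5 kcal/mol below them at B3LYP/def2-SVP; from the separated molecules the saddle point stands at 1.9 kcal/mol: the barriers here count from the complex, where the climb starts. The depth of the complex is no sharp number here: in a double-zeta basis close partners borrow each other's basis functions, and that lowers both the complex and the transition state by a few kcal/mol against the separated molecules. At B3LYP/def2-SVP this step's barrier is 5.4 kcal/mol, at B3LYP-D3(BJ)/def2-SVP 4.6 kcal/mol: a move by -0.8 kcal/mol. In its class, 248 steps computed alike, the same change comes to -0.7 kcal/mol in the median and to between -1.7 kcal/mol and +1.4 kcal/mol in eight of ten: this step lies inside that span. For a next step of this class computed alike: add the class's median to the barrier at B3LYP/def2-SVP and allow for 2.1 kcal/mol: in eight of ten or more of these steps the sum lay that near the barrier at B3LYP-D3(BJ)/def2-SVP. For this step too the sum came within the allowance: 4.7 kcal/mol, 0.1 kcal/mol from its barrier at B3LYP-D3(BJ)/def2-SVP; with nothing added the two barriers lie 0.8 kcal/mol apart; this step is itself among the 248 steps counted.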